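Two bonds are in question in `C[N:4]1Cc2nn(Cc3ccccc3)c(-c3ccccc3F)c2C1.[CH3:9][Cl:7]>>C[N+:4]1([CH3:9])Cc2nn(Cc3ccccc3)c(-c3ccccc3F)c2C1.[Cl-:7]`: N4-C9 forms, and C9-Cl7 breaks. The substrate holds a five-membered ring fused to a pyrazole, and the pyrazole carries a benzyl group and a fluorophenyl group. N4 is a ring nitrogen bearing a methyl group, and it is neutral as drawn. In the product it bears a second methyl group, built on C9, and a formal positive charge, while Cl7 stands apart as chloride. Read left to right, it is a substitution of halide by a tertiary amine. OrbMol v2, a neural network potential, gave the numbers.

A sceptic asks what a single number for this step is worth. What has to be fixed before a height means anything? Which kind of energy is meant, and where does the count begin? How far apart do the answers lie?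

To have a common footing, the measure is electronic energy in the gas phase, the zero the separated molecules, unless said otherwise. For the substrate and the chloromethane, the calculation finds a barrier that comes to 23.3 kcal/mol in electronic energy above the separated molecules. Only one starting conformer was followed.

What becomes of that height when the kind of energy is changed? One term needs defining here: in the treatment of low modes after Grimme, each vibration's entropy lies between that of a harmonic oscillator and that of a free rotor, the softer the vibration the closer to the rotor, while zero-point energy and enthalpy stay harmonic. With that treatment the saddle point stands at a barrier that comes to 36.6 kcal/mol in free energy (Grimme, 1 atm) above the separated molecules. Put as a shift, the barrier, counted from the separated molecules, rises by 13.3 kcal/mol when free energy (Grimme, 1 atm) takes the place of electronic energy. And the standard state? The alternative on hand is a barrier that comes to 34.7 kcal/mol in free energy (Grimme, 1 M) above the separated molecules. As a shift, the barrier, counted from the separated molecules, rises by 11.4 kcal/mol when free energy (Grimme, 1 M) takes the place of electronic energy.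

Is there a second place to begin the count? Back in electronic energy, the calculation also yields a barrier that comes to 28.8 kcal/mol in electronic energy above the complex of the two partners. Counted from the complex of the two partners the barrier in electronic energy is 5.5 kcal/mol higher than counted from the separated molecules. The free-energy counterpart is a barrier that comes to 31.6 kcal/mol in free energy (Grimme, 1 atm) above the complex of the two partners. The potential copies ωB97M-V/def2-TZVPD.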